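Question: how does the ring closure between `[O-][N+]#CBr` and `CC(=O)/C=C/C(F)(F)F` run along its path, where does the transition state lie, and how high is the barrier?

Answer. The bonds come first. With labels, the two reactants are `Br[C:7]#[N+:9][O-:5]` and `CC(=O)/[CH:2]=[CH:1]/C(F)(F)F`, and the product is `CC(=O)[C@@H:2]1[O:5][N:9]=[C:7](Br)[C@H:1]1C(F)(F)F`. Two bonds form: C7-C1 is a new bond between the carbon that bears bromine and the alkene carbon that bears the trifluoromethyl group, and O5-C2 is a new bond between the oxide oxygen and the alkene carbon next to the acetyl group. As drawn, no bond breaks outright. C7-N9 drops to a double bond from the triple bond of the reactant, and C1-C2 drops to a single bond from the alkene double bond. C7, N9 and O5 of one partner and C1 and C2 of the other are the reacting atoms, and in the transition state they form a ring of five atoms, with the carbonyl of the acetyl group s-cis to the reacting double bond. The product holds the same five atoms as a ring, with bromine on C7, the trifluoromethyl group on C1 and the acetyl group on C2.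

Three things are open. Where on the path does the transition state lie? Do the bond changes come in one stage or in several? How high is the barrier?

Two conventions are needed for the walk along the path. For the energies, what follows is electronic energy at B3LYP-D3(BJ)/def2-SVP in the gas phase wherever nothing else is named, with each barrier counted from the complex of the two partners. For the bonds, by bond order is meant the Wiberg bond order in the IAO basis, by charge the IAO charge.

The walk begins near the reactant end, and the things to look at there are the two gaps that have to close, from C7 to C1 and from O5 to C2. In the computed path, 25% into the stretch of the path in which the bonds change, the electronic energy at B3LYP-D3(BJ)/def2-SVP in the gas phase stands at 9.1 kcal/mol above the complex of the two partners; C7-C1 is 2.31 Å long (bond order 0.21), O5-C2 is 2.39 Å long (0.15).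

Next comes the top of the profile. By the calculation, the transition state comes at 30% of the stretch of the path in which the bonds change, and judged by how far the bond changes have come, the transition state is early. The climb to it amounts to a barrier of 9.4 kcal/mol in electronic energy above the complex of the two partners at B3LYP-D3(BJ)/def2-SVP in the gas phase. A single-point energy on the same geometries yields a barrier of 12.9 kcal/mol in electronic energy above the complex of the two partners at ωB97M-V/def2-TZVP//B3LYP-D3(BJ)/def2-SVP in the gas phase.

How are the bond changes spread over the path? Along the path the bonds change in one stage. For each new bond the midpoint of its change can be placed: C7-C1 reaches half of its change at 46% of the stretch of the path in which the bonds change, and O5-C2 reaches half of its change at 57% of that stretch.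

What remains is the product side. There the same two contacts are the thing to look at, now as bonds of the closing ring, along with the energy against the starting complex. On that side, 74% into the stretch of the path in which the bonds change, the electronic energy at B3LYP-D3(BJ)/def2-SVP in the gas phase stands at 13.0 kcal/mol below the complex of the two partners; C7-C1 is 1.69 Å long (bond order 0.85), O5-C2 is 1.91 Å long (0.64).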